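I start with the bonds in `c1coc(-c2cc[n:8][c:1]([N:5]=[N+:9]=[N-:3])c2)c1>>c1coc(-c2cc[n:8]3[n:3][n:9][n:5][c:1]3c2)c1`. N8-N3 forms, and it is the one new bond. Nothing breaks outright. C1-N5 gains double-bond character. N5-N9 and N9-N3 lose bond order. The product has a new five-membered ring, fused to the six-membered one.

The step drawn here, read from left to right, is an azide-tetrazole ring closure.

One step, one saddle point. How high does it stand? And how far does that number move when I change what I count? I fix my terms now. Unless something else is named, an energy here is an electronic energy at ωB97M-V/def2-TZVP on geometries from B3LYP-D3(BJ)/def2-SVP in the gas phase, and a barrier is counted from the reactant at its lowest located minimum. I write down a barrier of 20.1 kcal/mol in electronic energy above the reactant at its lowest located minimum at ωB97M-V/def2-TZVP//B3LYP-D3(BJ)/def2-SVP in the gas phase.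

That is my starting figure. Now the kind of energy, one term at a time. Zero-point energy is the vibrational energy a molecule keeps even in its lowest state. Including it, I get a barrier of 19.6 kcal/mol in electronic energy with zero-point energy above the reactant at its lowest located minimum at ωB97M-V/def2-TZVP//B3LYP-D3(BJ)/def2-SVP in the gas phase. Going from electronic energy to electronic energy with zero-point energy at B3LYP-D3(BJ)/def2-SVP in the gas phase moves the barrier, counted from the reactant at its lowest located minimum, by 0.5 kcal/mol, which counts as about the same.

The next term comes in. I note a barrier of 19.0 kcal/mol in enthalpy above the reactant at its lowest located minimum at ωB97M-V/def2-TZVP//B3LYP-D3(BJ)/def2-SVP in the gas phase. Going from electronic energy to enthalpy at B3LYP-D3(BJ)/def2-SVP in the gas phase lowers the barrier, counted from the reactant at its lowest located minimum, by 1.2 kcal/mol.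

On to the term after that. I take a barrier of 20.4 kcal/mol in free energy (harmonic, 1 atm) above the reactant at its lowest located minimum at ωB97M-V/def2-TZVP//B3LYP-D3(BJ)/def2-SVP in the gas phase. Going from electronic energy to free energy (harmonic, 1 atm) at B3LYP-D3(BJ)/def2-SVP in the gas phase moves the barrier, counted from the reactant at its lowest located minimum, by 0.3 kcal/mol, which counts as about the same. The low modes get their own treatment now, and I write a barrier of 20.3 kcal/mol in free energy (low modes after Grimme, 1 atm) above the reactant at its lowest located minimum at ωB97M-V/def2-TZVP//B3LYP-D3(BJ)/def2-SVP in the gas phase. Going from electronic energy to free energy (low modes after Grimme, 1 atm) at B3LYP-D3(BJ)/def2-SVP in the gas phase moves the barrier, counted from the reactant at its lowest located minimum, by 0.1 kcal/mol, which counts as about the same.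

Then I change the standard state. I note a barrier of 20.4 kcal/mol in free energy (harmonic, 1 M) above the reactant at its lowest located minimum at ωB97M-V/def2-TZVP//B3LYP-D3(BJ)/def2-SVP in the gas phase. My other entry is a barrier of 20.3 kcal/mol in free energy (low modes after Grimme, 1 M) above the reactant at its lowest located minimum at ωB97M-V/def2-TZVP//B3LYP-D3(BJ)/def2-SVP in the gas phase.

Now I keep the geometries and swap the level. On the geometries optimised at B3LYP-D3(BJ)/def2-SVP, the saddle point's and those of the minima on both sides, the barrier in electronic energy above the reactant at its lowest located minimum in the gas phase comes to 20.5 kcal/mol at B3LYP-D3(BJ)/def2-SVP, 18.4 kcal/mol at B3LYP/6-31G(d), 17.8 kcal/mol at B3LYP-D3(BJ)/6-31G(d), 20.5 kcal/mol at B3LYP-D3(BJ)/def2-TZVP and 20.1 kcal/mol at ωB97M-V/def2-TZVP. I go through them one by one. Going from B3LYP-D3(BJ)/def2-SVP to B3LYP/6-31G(d)//B3LYP-D3(BJ)/def2-SVP, in electronic energy in the gas phase, lowers the barrier, counted from the reactant at its lowest located minimum, by 2.0 kcal/mol. On to the next one. Going from B3LYP-D3(BJ)/def2-SVP to B3LYP-D3(BJ)/6-31G(d)//B3LYP-D3(BJ)/def2-SVP, in electronic energy in the gas phase, lowers the barrier, counted from the reactant at its lowest located minimum, by 2.7 kcal/mol. One more remains. Going from B3LYP-D3(BJ)/def2-SVP to B3LYP-D3(BJ)/def2-TZVP//B3LYP-D3(BJ)/def2-SVP, in electronic energy in the gas phase, moves the barrier, counted from the reactant at its lowest located minimum, by 0.0 kcal/mol, which counts as about the same.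

Last, I put a continuum around the molecule. I take the polar medium with both models. Going from the gas phase to a conductor-like polarizable continuum model of acetonitrile at B3LYP-D3(BJ)/def2-SVP, in electronic energy, lowers the barrier, counted from the reactant at its lowest located minimum, by 1.3 kcal/mol, and going from the gas phase to the SMD (solvation model based on density) continuum model of acetonitrile at B3LYP-D3(BJ)/def2-SVP, in electronic energy, lowers the barrier, counted from the reactant at its lowest located minimum, by 2.1 kcal/mol. Then I repeat the pair with the other medium. Going from the gas phase to a conductor-like polarizable continuum model of toluene at B3LYP-D3(BJ)/def2-SVP, in electronic energy, moves the barrier, counted from the reactant at its lowest located minimum, by 0.7 kcal/mol, which counts as about the same, and going from the gas phase to the SMD (solvation model based on density) continuum model of toluene at B3LYP-D3(BJ)/def2-SVP, in electronic energy, lowers the barrier, counted from the reactant at its lowest located minimum, by 1.4 kcal/mol.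

Where does the step lead? The closure shows a reaction energy of 1.2 kcal/mol in electronic energy between the minima at the two ends of the path at B3LYP-D3(BJ)/def2-SVP in the gas phase. It also has a reaction energy of -4.1 kcal/mol in electronic energy between the minima at the two ends of the path at ωB97M-V/def2-TZVP//B3LYP-D3(BJ)/def2-SVP in the gas phase.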